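On seeing `O=c1o[cH:4][cH:1][cH:3][c:2]1C(F)(F)F.OC[C:8]#[CH:9]>>O=C1O[C@H:4]2[CH:1]=[CH:3][C@:2]1(C(F)(F)F)[C:8](CO)=[CH:9]2`, the forecaster thought that the pyrone ring would be a poor diene, because its delocalization would have to be broken.

The step drawn here, read from left to right, is a Diels-Alder reaction of a 2-pyrone with an alkyne.

Partner A is `O=c1o[cH:4][cH:1][cH:3][c:2]1C(F)(F)F`, which bears C1, C2, C3 and C4, and partner B is `[CH:9]#[C:8]CO`, which bears C8 and C9.

What do the drawn structures say? C2 carries the trifluoromethyl group and stands next to the lactone carbonyl. C4 stands next to the ring oxygen. C8 bears the hydroxymethyl group, and C9 is the terminal alkyne carbon. Two new bonds form, C2-C8 and C4-C9. Between the two termini lie C3 and C1: C3-C1 rises to a double bond, C2-C3 drops to a single bond, and C1-C4 drops to a single bond. C8-C9 ends as a double bond in the product, and the lactone stays in place as a bridge.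

How high should the barrier be? The forecaster reasoned that the alkyne was essentially unactivated and that its hydroxymethyl group would donate only weakly. It concluded that the electronic matching between the partners would be poor. It expected the loss of translational and rotational freedom, when two molecules combine, to add to the free energy of the climb.

How long should the forming bonds be at the transition state? The forecaster reasoned that the ring oxygen made C4 comparatively electron-rich (a mistake, as C4 is the electron-poor end of this diene) and that this terminus was open to approach. It expected C4-C9 to be the shorter bond, since that pairing would meet the terminal alkyne carbon. It argued that C2-C8 would have to build a quaternary center beside the trifluoromethyl group, so it expected that bond to be noticeably longer.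

What should the transition state look like as a whole? The forecaster concluded that the two bonds would be unevenly developed, and that the structure would still stand roughly midway between reactants and product. It judged the transition state to be central.

Now the height of the climb. Barriers are counted from the separated molecules; unless something else is named they are given in free energy (low modes after Grimme, 1 M), in the gas phase, at ωB97M-V/def2-TZVP//B3LYP-D3(BJ)/def2-SVP. In the calculation's breakdown of the saddle point, the 21.6 kcal/mol of electronic energy to distort partner A, the 13.7 kcal/mol of electronic energy to distort partner B and the electronic interaction energy of -18.2 kcal/mol between them add up to the barrier of 17.1 kcal/mol in electronic energy above the separated molecules at B3LYP-D3(BJ)/def2-SVP in the gas phase. Between the two partners, the electronic distortion energy of partner B at B3LYP-D3(BJ)/def2-SVP in the gas phase, 13.7 kcal/mol, is smaller than that of partner A, 21.6 kcal/mol. Computed over several levels, on the geometries optimised at B3LYP-D3(BJ)/def2-SVP, the saddle point's and those of the minima on both sides, the barrier in free energy (low modes after Grimme, 1 M) above the separated molecules in the gas phase comes to 29.4 kcal/mol at B3LYP-D3(BJ)/def2-SVP, 36.9 kcal/mol at B3LYP/6-31G(d), 27.9 kcal/mol at B3LYP-D3(BJ)/6-31G(d), 37.2 kcal/mol at ωB97X-D/def2-TZVP and 34.8 kcal/mol at ωB97M-V/def2-TZVP. The blind forecast of 30.0 kcal/mol for the barrier in free energy (low modes after Grimme, 1 M) above the separated molecules at ωB97M-V/def2-TZVP//B3LYP-D3(BJ)/def2-SVP in the gas phase lies 4.8 kcal/mol under the calculated value. The step as a whole comes to a -23.9 kcal/mol reaction energy in free energy (low modes after Grimme, 1 M) between the separate, relaxed molecules of the two sides at ωB97M-V/def2-TZVP//B3LYP-D3(BJ)/def2-SVP in the gas phase.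

Next, the forming bonds. The optimised saddle point has a C2-C8 distance of 2.48 Å at the transition state. The forecast of 2.45 Å for C2-C8 is 0.03 Å shorter than the calculated value and counts as a hit. Next comes a C4-C9 distance of 2.06 Å. The forecast of 2.15 Å for C4-C9 is 0.09 Å longer than the calculated value and counts as a hit. For scale, the calculation has a C2-C8 distance of 1.54 Å at the product end of the path and a C4-C9 distance of 1.51 Å.

Last, the look of the transition state. The path runs in one stage. The charges are IAO charges and the bond orders are of Wiberg's kind, in the IAO basis, at B3LYP-D3(BJ)/def2-SVP. The saddle point has C2-C8 with a bond order of 0.25 at the transition state and C4-C9 with a bond order of 0.42. Around the ring it has C3-C1 with a bond order of 1.47, C2-C3 with a bond order of 1.39 and C1-C4 with a bond order of 1.32, and the alkyne shows C8-C9 with a bond order of 2.43. C2-C8 has covered 26% of the way to its product bond order, and C4-C9 has covered 42% of the way to its product bond order. On average the two forming bonds stand at 34% of their change in bond order. The blind forecast that the transition state would be central does not hold: the saddle point is early.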